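`C[C:6]([O:4][C@H:7](OC(F)(F)F)[CH:5]=[CH2:9])=[CH2:8]`

Start with the bonds. C8-C9 forms, and O4-C7 breaks. Those two changes turn `C[C:6]([O:4][C@H:7](OC(F)(F)F)[CH:5]=[CH2:9])=[CH2:8]` into `C[C:6](=[O:4])[CH2:8][CH2:9]/[CH:5]=[CH:7]/OC(F)(F)F`. Now look at what lies between them. C6-O4 rises to a double bond, which gives the ketone of the product. C7-C5 rises to a double bond as well. C8-C6 drops to a single bond, and C5-C9 drops to a single bond. Can you trace the atoms round? O4 is joined to C7, C7 to C5, C5 to C9; on the other side O4 is joined to C6 and C6 to C8. At the saddle point the reacting atoms form a ring of six atoms, and its shape is a chair. The trifluoromethoxy group stays on C7 from one side of the step to the other, and the methyl group stays on C6.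

Where do the structures come from? The saddle point and the minima on both sides of it were optimised at B3LYP-D3(BJ)/def2-SVP, and every other level you will meet here is a single point on those structures. Before any energy appears, fix the convention: unless something else is named, an energy here is an electronic energy at B3LYP-D3(BJ)/def2-SVP in the gas phase, and a barrier is counted from the reactant at its lowest located minimum.

Now the open questions. How high is the climb to the chair? And what happens to that number when you keep the structures and change the level alone?

Take the shifts one level at a time. You begin with the level whose name stands nearest to the geometry's own: set against B3LYP-D3(BJ)/def2-SVP, B3LYP/6-31G(d)//B3LYP-D3(BJ)/def2-SVP raises the barrier, counted from the reactant at its lowest located minimum, by 1.2 kcal/mol, both in electronic energy in the gas phase. Next in line, set against B3LYP-D3(BJ)/def2-SVP, PBE0-D3(BJ)/def2-TZVP//B3LYP-D3(BJ)/def2-SVP moves the barrier, counted from the reactant at its lowest located minimum, by 0.3 kcal/mol, which counts as about the same, both in electronic energy in the gas phase. Then you come to the two levels of the omega family. For one of them, set against B3LYP-D3(BJ)/def2-SVP, ωB97M-V/def2-TZVP//B3LYP-D3(BJ)/def2-SVP raises the barrier, counted from the reactant at its lowest located minimum, by 5.0 kcal/mol, both in electronic energy in the gas phase. For the other, set against B3LYP-D3(BJ)/def2-SVP, ωB97X-D/6-311+G(d,p)//B3LYP-D3(BJ)/def2-SVP raises the barrier, counted from the reactant at its lowest located minimum, by 4.2 kcal/mol, both in electronic energy in the gas phase.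

So what are the barriers themselves? Here they stand side by side for this one saddle point: keeping the structures of the saddle point and of the minima on both sides as B3LYP-D3(BJ)/def2-SVP gave them, the barrier in electronic energy above the reactant at its lowest located minimum in the gas phase is 29.4 kcal/mol at B3LYP-D3(BJ)/def2-SVP, 30.6 kcal/mol at B3LYP/6-31G(d), 29.7 kcal/mol at PBE0-D3(BJ)/def2-TZVP, 34.4 kcal/mol at ωB97M-V/def2-TZVP and 33.7 kcal/mol at ωB97X-D/6-311+G(d,p).

And what does the step give back once the ketone has formed? At the geometry's own level the two sides are separated by a reaction energy in electronic energy between the separate, relaxed molecules of the two sides at B3LYP-D3(BJ)/def2-SVP in the gas phase that comes to -16.8 kcal/mol. The next level yields a reaction energy in electronic energy between the separate, relaxed molecules of the two sides at B3LYP/6-31G(d)//B3LYP-D3(BJ)/def2-SVP in the gas phase that comes to -17.6 kcal/mol. After that you find a reaction energy in electronic energy between the separate, relaxed molecules of the two sides at PBE0-D3(BJ)/def2-TZVP//B3LYP-D3(BJ)/def2-SVP in the gas phase that comes to -18.5 kcal/mol. The fourth entry is a reaction energy in electronic energy between the separate, relaxed molecules of the two sides at ωB97M-V/def2-TZVP//B3LYP-D3(BJ)/def2-SVP in the gas phase that comes to -16.5 kcal/mol. The list closes with a reaction energy in electronic energy between the separate, relaxed molecules of the two sides at ωB97X-D/6-311+G(d,p)//B3LYP-D3(BJ)/def2-SVP in the gas phase that comes to -19.3 kcal/mol.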